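Every bond survives this step, and every atom keeps its partners, in both molecules. The only thing that alters is which way a ring faces a carbonyl group. You asked me: which of these two amides is harder to turn? Let us read it from the drawings.

Here is case A, `[C@H:10]1([C:1]([NH2:4])=O)[N:5]([C:6](=[O:9])[CH2:8][N:2](C(CCCc2ccccc2)=[O:3])C)[CH2:7]CC1`, and here is case B, `FC(F)(c1cc(N[C@]2([CH2:12][N:15]([C:16](=[O:11])[CH:14]=C)[CH2:13]C2)C)ccc1)F`. Each shows a turn about the carbon-nitrogen bond in a tertiary amide. Look first at what the moving part shares. In each drawing a carbonyl carbon is bonded to the nitrogen of a five-membered ring, that nitrogen carries no hydrogen, and two ring carbons flank it. The neural network potential OrbMol v2 provided both energies and geometries.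

Now the differences at the axis. In case A the ring neighbours of N5 are unlike: C7 is a plain methylene, while C10 bears the amide group built on C1, with H4 on its nitrogen. On the carbonyl side, C6 holds C8, a methylene joined to N2, and N2 in turn carries a methyl group and the acyl group with O3, whose chain ends in a phenyl ring. In case B both ring neighbours of N15, C12 and C13, are methylenes. The methyl and arylamino groups sit on the ring carbon bonded to C12, and C14 of a vinyl group is bonded to C16.

Each path has a start, a saddle point and an end, and I will call them by those names. Follow case A first, keeping your eye on which ring carbon faces the carbonyl oxygen. C7 and C10 of case A trade places: C7 is on the side of O9 at the start, C10 at the end. The torsion O9-C6-N5-C7 of case A is about 0° at the start, 68° in the transition structure and about 175° at the end. At the start the torsion O9-C6-N5-C10 of case A is about -175°, at the transition state -55°, at the end about 5°. At the saddle point both groups on N5 of case A lean toward O9, one on each face of the carbonyl plane. Now read the atoms around the axis. C6-N5 of case A goes from 1.35 Å at the start to 1.43 Å in the transition structure and to 1.35 Å at the end. At the transition state the sum of the three bond angles at N5 of case A comes to about 335°; it is 360° at the start and 360° at the end. C6-O9 of case A is 1.23 Å at the start, 1.20 Å at the saddle point and 1.23 Å at the end. At the transition state C6-C8 of case A comes to 1.52 Å; it is 1.53 Å at the start and 1.52 Å at the end. The motion spreads along the chain. C8-C6 of case A turns as well on the way. The dihedral angle N2-C8-C6-O9 of case A reads 16° in the transition state, against about 90° at the start and about 10° at the end. The ring side joins in. C10-C1 of case A turns as well on the way. Track H4 against both carbonyl oxygens. H4···O9 of case A is 5.2 Å at the start, 3.5 Å at the saddle and 2.0 Å at the end. H4···O3 of case A reads 2.0 Å at the transition state, against 2.0 Å at the start and 3.9 Å at the end.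

Case B takes its own course, and the labels to watch are C12, C13 and O11. The side of O11 of case B is held by C13 at the start and by C12 at the end. C16-N15 of case B reads 1.44 Å at the transition state, against 1.36 Å at the start and 1.36 Å at the end. The group joined through C14-C16 of case B turns as well.

Turn to the energies. The zero is the first minimum, with gas-phase electronic energy. The step asks a barrier of 16.3 kcal/mol for case A, set beside a climb of 10.9 kcal/mol to the saddle point for case B. A single starting conformer stands behind each barrier. The same profile gives 15.0 kcal/mol for the reverse step of case A. Counted from the start, the final form of case A is 1.3 kcal/mol higher. The end of case B lies at 0.8 kcal/mol against the start, which counts as level. The potential stands in for ωB97M-V/def2-TZVPD.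

Now your answer. From case B to case A the barrier goes up by 5.4 kcal/mol. Read that gap with the whole drawing in view, from the phenyl ring of case A to the trifluoromethyl group of case B. The molecules differ in more than the groups beside the axis. One last note concerns the paths themselves. Each molecule has a single computed transition state here, and more may exist.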